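At the reactant end of the path, before any bond has started to change, the molecule is one open chain, `CC(C)O[C:3]([N-:6][N+:7]#[C:4]C)=[O:9]`. The product end of the step is `CC(C)O[c:3]1[n:6][n:7][c:4](C)[o:9]1`. The step drawn here, read from left to right, is a ring closure of an N-acyl nitrile imine to a 1,3,4-oxadiazole.

In the reactant, C3 is a carbonyl carbon with three neighbours: O9, held by a double bond; N6, held by a single bond; and the oxygen of the isopropoxy group. N6 carries the formal negative charge and has N7 as its other neighbour. N7 carries the formal positive charge and is joined to C4 by a triple bond. C4 bears a methyl group as its other neighbour. The reacting atoms thus form a chain that runs O9, C3, N6, N7, C4, and its two end atoms, O9 and C4, share no bond in the reactant. None of the reacting atoms bears a hydrogen.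

The product is a five-membered ring with no formal charge on any atom. Its members are O9, C3, N6, N7 and C4, in that order around the ring, and O9 has C3 and C4 as its neighbours. One bond forms as drawn: C4-O9, which closes the ring. No bond breaks as drawn. C3-O9 stays as a ring bond and drops to a single bond. N6-C3 gains double-bond character. C4-N7 goes from the triple bond of the reactant to a ring bond with double-bond character. Seen from C3, the double bond moves from O9 to N6 as drawn. Seen from C4, one bond of the triple bond to N7 gives way to the new bond to O9. The carbonyl oxygen O9 becomes the ring oxygen, and N6 and N7 stay joined as the two neighbouring ring nitrogens. The isopropoxy group stays on C3, which stands between O9 and N6 in the ring. The methyl group stays on C4, which stands between O9 and N7. The bonds that hold these two groups are untouched as drawn.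

Energies are electronic, at B3LYP-D3(BJ)/def2-SVP in the gas phase, counted from the minimum at the reactant end of the path; how far a bond has come means the share made of its change in Wiberg bond order between the path's two ends. 12.0 kcal/mol is the barrier, -18.4 kcal/mol the reaction energy. The saddle point in numbers: C4-O9 2.18 Å (bond order 0.25). The 97 steps of its class, computed alike, have a median of 16% for how far the forming bond has come at the saddle point, and eight of ten lie between 15% and 17%; here it is 21%: this step lies over the upper end of that span. Halved at the median of their reaction energies, -31.8 kcal/mol, these steps show a median of 16% at the saddle points of the more downhill half and of 16% in the other half: within a point of each other: in this class the two halves do not part; this step is of the less downhill half. Three classes computed alike, in the order of their median reaction energies, each with that median and with the median of how far the bonds have come at its saddle points: an uncatalysed four-centre hydrosilylation of a carbonyl group, 44 steps: -36.5 kcal/mol, 42%; this step's class, 97 steps: -31.8 kcal/mol, 16%; a ring opening of an aziridine to an azomethine ylide, 51 steps: -1.2 kcal/mol, 58%. A next step of this step's class has one point to allow for around the class's median: eight of ten or more of its steps keep within that. On the same geometries the more reliable ωB97M-V/def2-TZVP gives this step a reaction energy of -26.7 kcal/mol. At ωB97M-V/def2-TZVP the median reaction energy for this step's class would be about -41 kcal/mol in place of -31.8 kcal/mol. At ωB97M-V/def2-TZVP the median reaction energy for the ring opening of an aziridine to an azomethine ylide would be about +7 kcal/mol in place of -1.2 kcal/mol, so over half of the steps counted for it are uphill, not downhill.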